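Note to self on this pair: two reactions, one group swapped. As drawn, the first one is `C[N+:9](=[CH2:3])[CH2-:5].FC(F)(F)C[C:8]#[CH:4]>>C[N:9]1[CH2:3][CH:4]=[C:8](CC(F)(F)F)[CH2:5]1`. The ylide `[CH2:3]=[N+:9]([CH2-:5])C` has two carbon ends, C3 and C5, joined through N9, and N9 also carries a methyl. In `[CH:4]#[C:8]CC(F)(F)F` the terminal alkyne carbon C4 bears only its hydrogen. The inner carbon C8 bears a methylene, and that methylene bears the trifluoromethyl group. The other alkyne is `[CH:4]#[C:8]COC(=O)OC`: same triple bond, same methylene, but now the methylene bears the methoxycarbonyloxy group, attached through oxygen. The ylide stays the same. So the swapped group stands on no reacting atom; it sits one carbon away from C8. Two bonds form, C3-C4 and C5-C8, and a ring of five atoms closes.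

The forecaster reasoned that neither group could reach the triple bond by conjugation and that both would act by induction through the methylene. It pictured the ylide as electron rich and expected it to pair best with a more electron-poor alkyne. The forecaster judged the trifluoromethyl group to be the stronger inductive acceptor, and it thought this would lower the accepting orbital of the alkyne somewhat further. It thought the methoxycarbonyloxy oxygens could make a weak contact with the positive nitrogen, and it reasoned that this would offset part of that advantage. The forecaster concluded that the trifluoromethyl member would have the lower barrier by a small margin.

What follows is electronic energy at ωB97M-V/def2-TZVP on geometries from B3LYP-D3(BJ)/def2-SVP in the gas phase, with each barrier counted from the separated molecules, wherever nothing else is named. The blind forecast that the trifluoromethyl member would have the lower barrier does not hold: the barrier in electronic energy above the separated molecules at ωB97M-V/def2-TZVP//B3LYP-D3(BJ)/def2-SVP in the gas phase for the methoxycarbonyloxy member, -3.7 kcal/mol, is lower than that for the trifluoromethyl member, -1.6 kcal/mol. On the size of the gap, the blind forecast of 1.5 kcal/mol for the gap by which the trifluoromethyl member would lie below the other, both barriers taken in electronic energy above the separated molecules at ωB97M-V/def2-TZVP//B3LYP-D3(BJ)/def2-SVP in the gas phase, came out 3.6 kcal/mol too large. Going from one member to the other, the barrier in electronic energy above the separated molecules at ωB97M-V/def2-TZVP//B3LYP-D3(BJ)/def2-SVP in the gas phase of the methoxycarbonyloxy member lies 2.1 kcal/mol below that of the trifluoromethyl member.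

Now the two transition states. The bond orders are of Wiberg's kind, in the IAO basis and the charges are IAO charges, at B3LYP-D3(BJ)/def2-SVP. The swapped group hangs off C8 through the methylene. The question then goes to C5-C8, the bond at that end, set beside C3-C4. At the transition state of the trifluoromethyl member, C3-C4 and C5-C8 are about equally far along. Turning to the other member, at the transition state of the methoxycarbonyloxy member, C3-C4 and C5-C8 are about equally far along. For the place on the path, the transition state is early in both members. Bond by bond and atom by atom, the two members are about the same in the mean share of their change in bond order that the two forming bonds have made, the charge on C3, the charge on C5, the charge on C4, the charge on C8 and the synchronicity, all at the transition state.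

Where the step ends: the ring of `C[N:9]1[CH2:3][CH:4]=[C:8](CC(F)(F)F)[CH2:5]1` in one member and of `COC(=O)OC[C:8]1=[CH:4][CH2:3][N:9](C)[CH2:5]1` in the other, with C3-N9 down to a single bond and C4-C8 as the double bond of the ring. For these end points, the reaction energy in electronic energy between the separate, relaxed molecules of the two sides at ωB97M-V/def2-TZVP//B3LYP-D3(BJ)/def2-SVP in the gas phase for the trifluoromethyl member, -89.3 kcal/mol, and that for the methoxycarbonyloxy member, -90.0 kcal/mol, are about the same. Checking the level of the geometries at the very end, the barrier in electronic energy above the separated molecules at B3LYP-D3(BJ)/def2-SVP in the gas phase for the methoxycarbonyloxy member, -6.1 kcal/mol, is lower than that for the trifluoromethyl member, -3.9 kcal/mol.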